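The bonds to be made in `FC(F)(F)[c:2]1nc[cH:7][n:6][n:5]1.Fc1ccc(C[C:1]#[CH:9])cc1>>Fc1ccc(C[c:1]2[c:2](C(F)(F)F)nc[cH:7][cH:9]2)cc1.[N:6]#[N:5]` are C2-C1 and C7-C9, and the bonds to be broken are C2-N5 and N6-C7. The molecule `FC(F)(F)[c:2]1nc[cH:7][n:6][n:5]1` is a six-membered ring of three nitrogen atoms and three carbon atoms. C2 carries the trifluoromethyl group and stands across the ring from C7, and N5 and N6 are neighbours. In the alkyne `[CH:9]#[C:1]Cc1ccc(F)cc1`, C1 bears the fluorobenzyl group and C9 bears a hydrogen atom. C2-C1 and C7-C9 bridge the ring across C2 and C7. C2-N5 and N6-C7 are lost, and N5 and N6 leave as `N#N`. What remains is `Fc1ccc(C[c:1]2[cH:9][cH:7]cn[c:2]2C(F)(F)F)cc1`, a new six-membered ring with one nitrogen atom, in which the trifluoromethyl group and the fluorobenzyl group stand on the neighbouring atoms C2 and C1. The saddle point and the minima on both sides of it were optimised at B3LYP-D3(BJ)/def2-SVP in the gas phase, and every other level here is a single point on those structures. As drawn, from left to right, this step is a Diels-Alder reaction of a triazine or pyridazine with an alkyne in which dinitrogen leaves in the same kinetic step. From the saddle point the path followed at this level leads down to the aromatic ring and dinitrogen and passes the bicyclic adduct's geometry without stopping at a minimum.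

How high does the saddle point lie at each level, and how far do the levels differ? Unless the sentence names something else, read every energy as electronic energy at B3LYP-D3(BJ)/def2-SVP in the gas phase and every barrier as measured from the separated molecules. The level of the structures themselves yields a barrier of 16.2 kcal/mol above the separated molecules, in electronic energy at B3LYP-D3(BJ)/def2-SVP in the gas phase. The first single point comes to a barrier of 25.2 kcal/mol above the separated molecules, in electronic energy at B3LYP/def2-SVP//B3LYP-D3(BJ)/def2-SVP in the gas phase. The second single point brings a barrier of 19.4 kcal/mol above the separated molecules, in electronic energy at M06-2X/6-311+G(d,p)//B3LYP-D3(BJ)/def2-SVP in the gas phase. The third single point returns a barrier of 21.7 kcal/mol above the separated molecules, in electronic energy at ωB97X-D/6-311+G(d,p)//B3LYP-D3(BJ)/def2-SVP in the gas phase.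

Now the whole step, from the two starting molecules to the new ring and the departing dinitrogen. The level of the structures themselves yields a reaction energy of -103.9 kcal/mol between the separate, relaxed molecules of the two sides, in electronic energy at B3LYP-D3(BJ)/def2-SVP in the gas phase. The first single point comes to a reaction energy of -98.9 kcal/mol between the separate, relaxed molecules of the two sides, in electronic energy at B3LYP/def2-SVP//B3LYP-D3(BJ)/def2-SVP in the gas phase. The second brings a reaction energy of -104.4 kcal/mol between the separate, relaxed molecules of the two sides, in electronic energy at M06-2X/6-311+G(d,p)//B3LYP-D3(BJ)/def2-SVP in the gas phase. The third returns a reaction energy of -104.5 kcal/mol between the separate, relaxed molecules of the two sides, in electronic energy at ωB97X-D/6-311+G(d,p)//B3LYP-D3(BJ)/def2-SVP in the gas phase.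

Next come the differences at the saddle point, in the same order of levels. At B3LYP-D3(BJ)/def2-SVP, in electronic energy, the D3(BJ) dispersion term lowers the barrier, counted from the separated molecules, by 9.0 kcal/mol. For the second single point, from B3LYP-D3(BJ)/def2-SVP to M06-2X/6-311+G(d,p)//B3LYP-D3(BJ)/def2-SVP the barrier, counted from the separated molecules, rises by 3.2 kcal/mol; both barriers are in electronic energy in the gas phase. For the third, from B3LYP-D3(BJ)/def2-SVP to ωB97X-D/6-311+G(d,p)//B3LYP-D3(BJ)/def2-SVP the barrier, counted from the separated molecules, rises by 5.5 kcal/mol; both barriers are in electronic energy in the gas phase.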